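The forecaster looked at `C/[N+:8]([CH2-:1])=[CH:5]/[C:10](C)=[O:4].COC(=O)OC[C:3]#[CH:2]>>COC(=O)OC[C:3]1=[CH:2][CH2:1][N:8](C)[C@@H:5]1[C:10](C)=[O:4]` and asked how high the barrier would be and where on the path the transition state would sit. As drawn, from left to right, this step is a 1,3-dipolar cycloaddition of an azomethine ylide to an alkyne. Here partner A is `[CH2-:1]/[N+:8](C)=[CH:5]\[C:10](C)=[O:4]`, which bears C1, O4, C5, N8 and C10, and partner B is `[CH:2]#[C:3]COC(=O)OC`, which bears C2 and C3. The acetyl group stands on C5, and C1 is the unsubstituted end of partner A, with a formal negative charge as drawn. In partner B, C2 is the terminal alkyne carbon, and C3 bears the methylene group that carries the carbonate. Two bonds form, C5-C3 and C1-C2. The drawn product holds a five-membered ring.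

The forecaster reasoned that the acetyl group would pull electron density out of partner A and lower its energy. It reasoned that the carbonate-bearing methylene on C3 would be a weak inductive acceptor, so that the alkyne would not be strongly activated either. The forecaster expected the step to need more activation than it would without the acetyl group, and it guessed a barrier from these two points. For the distances, the forecaster pictured C1 as the end of partner A with most of the nucleophilic character. It judged that C5 would be deactivated by the ketone, and that C2 would be the more electrophilic and open end of the alkyne. The forecaster expected C1-C2 to be the shorter contact at the transition state and C5-C3 the longer one. The forecaster argued that two new sigma bonds at the cost of one pi bond and the delocalization of partner A would make the step strongly exothermic. It concluded that the transition state should come early, with both new bonds still long.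

The discussion now turns to the optimised structure and takes geometry, energy and bonding in turn. The saddle point carries a single imaginary frequency of 346i cm-1. In the calculation it has a C5-C3 distance of 2.55 Å at the transition state. The forecast of 2.60 Å for C5-C3 is 0.05 Å longer than the calculated value and counts as a hit. The contact between the other pair of termini measures a C1-C2 distance of 2.26 Å. The forecast of 2.25 Å for C1-C2 is 0.01 Å shorter than the calculated value and counts as a hit. On direct comparison, C1-C2 at the transition state, 2.26 Å, is shorter than C5-C3, 2.55 Å. The same two bonds reach a C5-C3 distance of 1.52 Å at the product end of the path and a C1-C2 distance of 1.50 Å.

Energies come next, and unless something else is named, barriers are counted from the complex of the two partners and given in electronic energy with zero-point energy, in the gas phase, at M06-2X/def2-TZVP//B3LYP-D3(BJ)/def2-SVP. Reaching the geometry of the saddle point exacts a price from each partner: the electronic distortion energy of partner A at B3LYP-D3(BJ)/def2-SVP in the gas phase, 8.4 kcal/mol, and that of partner B, 8.2 kcal/mol, are about the same. Once distorted, the partners meet with an electronic interaction energy of -17.1 kcal/mol between the two distorted partners at the transition state at B3LYP-D3(BJ)/def2-SVP in the gas phase. For the height of the step itself, the computed profile has a barrier that comes to 11.3 kcal/mol above the complex of the two partners, in electronic energy with zero-point energy at M06-2X/def2-TZVP//B3LYP-D3(BJ)/def2-SVP in the gas phase. The blind forecast of 16.0 kcal/mol for the barrier in electronic energy with zero-point energy above the complex of the two partners at M06-2X/def2-TZVP//B3LYP-D3(BJ)/def2-SVP in the gas phase lies 4.7 kcal/mol over the calculated value. The whole path closes with a reaction energy of -54.3 kcal/mol between the minima at the two ends of the path, in electronic energy with zero-point energy at M06-2X/def2-TZVP//B3LYP-D3(BJ)/def2-SVP in the gas phase.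

What remains is the electronic side of the saddle point. For the frontier orbitals, the gap from the HOMO of partner A to the LUMO of partner B at B3LYP-D3(BJ)/def2-SVP, 5.5 eV, is smaller than the gap from the HOMO of partner B to the LUMO of partner A at B3LYP-D3(BJ)/def2-SVP, 6.4 eV. In the remaining figures, the charges are IAO charges and the bond orders are of Wiberg's kind, in the IAO basis, at B3LYP-D3(BJ)/def2-SVP. Charge passes between the partners: partner A has given up 0.11 e of charge at the transition state, and partner B has taken up 0.11 e of charge at the transition state. Along the path the bonds change in one stage. Among the bonds already drawn in the partners, the calculation has a C3-C2 bond order of 2.57 at the transition state and a C1-N8 bond order of 1.39. The two new bonds show a C5-C3 bond order of 0.18 and a C1-C2 bond order of 0.30. How far have they come along their way? C5-C3 has covered 18% of the way to its product bond order, and C1-C2 has covered 29% of the way to its product bond order. On average the two forming bonds stand at 23% of their change in bond order. The blind forecast that the transition state would be early holds: this is an early transition state.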